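Notes to self on the diazo plus enal cycloaddition. What the forecaster could see: the two drawn reactants, the drawn product, the list of bonds that change, the method and the medium. What it could not see: any computed length, bond order, charge or energy. The whole step as drawn is `c1ccc([CH:5]=[N+:6]=[N-:7])cc1.C/[CH:8]=[CH:2]/C=O>>C[C@@H:8]1[N:7]=[N:6][C@H:5](c2ccccc2)[C@H:2]1C=O`. For the names, partner A is `[N-:7]=[N+:6]=[CH:5]c1ccccc1`, which bears C5, N6 and N7, and partner B is `C/[CH:8]=[CH:2]/C=O`, which bears C2 and C8.

Reading the structures only. C5 carries the phenyl group and one hydrogen, and it is tied to N6, which is tied to the terminal N7. In the other molecule C8 carries the methyl group and C2 carries the aldehyde group. C5-C2 forms and N7-C8 forms, so a ring closes. The drawn product is a five-membered ring with two adjacent nitrogen atoms and three carbon atoms. In the product drawing C2-C8 drops to a single bond, and C5-N6 drops to a single bond too.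

Now the forecast, retold briefly. The forecaster reasoned that C5 would act as the nucleophilic end of its molecule. It reasoned that C8 should be the more electrophilic carbon of the enal, and that this pairing would therefore put C5 on the less suitable carbon. The forecaster thought that the methyl group on C8 would resist the approach of N7. From this it expected C5-C2 to be the tighter contact at the saddle point, and it expected N7-C8 to be clearly the longer one. On the barrier, the forecaster argued that joining two free molecules in the gas phase should cost entropy, and that this cost would add to a barrier already raised by the unfavourable pairing. On the position, the forecaster reasoned that trading pi bonds for two sigma bonds should release a good deal of free energy, so it expected a transition state near the reactant side.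

Then the calculation, item by item. Geometry comes before anything else. The reacting atoms form a ring of five atoms at the saddle point, with the aldehyde's carbonyl group s-trans to the reacting C2-C8 double bond, and the path runs in one stage. The optimised saddle point has C5-C2 at 2.26 Å at the transition state. On this carbon-carbon distance, the forecast of 2.20 Å for C5-C2 is 0.06 Å shorter than the calculated value and counts as a hit. The second contact comes out with N7-C8 at 2.10 Å. The forecast of 2.60 Å for N7-C8 is 0.50 Å longer than the calculated value. The guess that C5-C2 would be the tighter contact does not hold: N7-C8 is the shorter of the two. For reference, the finished ring has C5-C2 at 1.55 Å at the product end of the path and N7-C8 at 1.49 Å.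

Next question: how high is the climb? The convention, to be fixed once: unless something else is named, an energy here is a free energy (harmonic, 1 M) at M06-2X/def2-TZVP on geometries from B3LYP-D3(BJ)/def2-SVP in the gas phase, and a barrier is counted from the separated molecules. The computed result is a barrier of 27.7 kcal/mol in free energy (harmonic, 1 M) above the separated molecules at M06-2X/def2-TZVP//B3LYP-D3(BJ)/def2-SVP in the gas phase. Set against that number, the blind forecast of 27.0 kcal/mol for the barrier in free energy (harmonic, 1 M) above the separated molecules at M06-2X/def2-TZVP//B3LYP-D3(BJ)/def2-SVP in the gas phase lies 0.7 kcal/mol under the calculated value and counts as a hit. The far side of the step lies at a -12.0 kcal/mol reaction energy in free energy (harmonic, 1 M) between the separate, relaxed molecules of the two sides at M06-2X/def2-TZVP//B3LYP-D3(BJ)/def2-SVP in the gas phase.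

Remaining question: how far along is the saddle point? A word on definitions: the bond orders are of Wiberg's kind, in the IAO basis and the charges are IAO charges, at B3LYP-D3(BJ)/def2-SVP. By that measure C5-C2 has covered 32% of the way to its product bond order at the transition state, and N7-C8 has covered 41% of the way to its product bond order. Over both, the two forming bonds have made 36% of their change in bond order on average. As for where the saddle point lies on the path, the blind forecast that the transition state would be early holds: the transition state is early.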